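A: Here is what the forecaster saw: `C1N(CCCN(C1)Cc1[nH]c2c(n1)cccc2)C(CN(c1c(cccc1C)C)[C:7](=[O:9])[O:3][C:4]([CH3:8])(C)C)=O>>C1CN(CCN(Cc2nc3ccccc3[nH]2)C1)C(CN(c1c(cccc1C)C)[C:7]([OH:9])=[O:3])=O.[C:4](=[CH2:8])(C)C`. The forecaster thought of an ion pair at the transition state, a tert-butyl cation handing a proton to a carbamate anion.

B: Name the step for me.

A: This is a loss of isobutene from a tert-butyl carbamate.

B: What can be read off the drawing?

A: C7 carries O9 as its carbonyl oxygen and O3 as the link to C4. C4 bears two methyl groups and C8, and C8 bears H8. In the product O9 carries the former H8, and C4 and C8 belong to isobutene. O9-H8 forms, while O3-C4 and C8-H8 break. C7-O9 becomes single. C7-O3 becomes double, and C4-C8 turns into a double bond too.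

B: Where did the ion pair lead the forecaster on O3-C4?

A: The forecaster reasoned that tertiary C4 stabilises positive charge well. It expected O3-C4 to stretch far ahead of the proton transfer and to be very long at the transition state.

B: And C8-H8?

A: That bond should be only moderately stretched. The forecaster reasoned that a proton between carbon and a basic oxygen would sit nearer carbon, mistakenly taking the cationic fragment to be only weakly acidic, though a tert-butyl cation is a strong acid.

B: What about the height of the barrier?

A: The forecaster argued that the nitrogen lone pair would make O9 more basic and lower the barrier a little. It thought the dimethylphenyl ring would have only a small effect.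

B: Now the transition state itself.

A: Wiberg bond orders are those of GFN2-xTB.

B: How far apart are O3 and C4?

A: The calculation yields O3-C4 of length 1.46 Å at the reactant end of the path and O3-C4 at 2.20 Å at the saddle. The forecast of 2.35 Å for O3-C4 came out 0.15 Å too long.

B: Next, the carbon that gives up H8.

A: The optimised structures have C8-H8 measuring 1.09 Å at the reactant end of the path and C8-H8 at 1.27 Å at the saddle. On that bond, the guess of 1.27 Å for C8-H8 turned out right to the printed digit.

B: And H8 on the oxygen side?

A: The saddle point has O9-H8 measuring 1.38 Å at the transition state, and the product has an O9-H8 separation of 0.98 Å at the end of the path.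

B: How far have the changing bonds come at the transition state?

A: For the three bonds to hydrogen and to C4, the computed structure gives an O3-C4 bond order of 0.20 in the transition state, a C8-H8 bond order of 0.52 and an O9-H8 bond order of 0.30.

B: And the carbonyl carbon?

A: Around C7 the same structure has a C7-O9 bond order of 1.27 and a C7-O3 bond order of 1.44. The isobutene side shows a C4-C8 bond order of 1.37.

B: That leaves the energies.

A: The neural network potential OrbMol v2 supplied both energies and geometries. The potential was built to copy ωB97M-V/def2-TZVPD. A small network taught on like steps at the potential's target DFT level adjusted the electronic energies and left the geometries unchanged. Here the zero is the starting minimum, with gas-phase electronic energy.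

B: What does the step cost overall?

A: It carries a 15.0 kcal/mol reaction energy, between the path's two minima, the products staying together as one complex.

B: And the climb to the saddle point?

A: The calculation arrives at a 43.7 kcal/mol barrier. The blind forecast of 39.0 kcal/mol for the barrier proved 4.7 kcal/mol too low. A single initial conformer lies behind the barrier. Zero-point energy is missing from the electronic energies, and a hydrogen moves in this step. Not drawn is a hydrogen bond at the start and at the saddle point, from a hydrogen on nitrogen to O9.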